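What happens to the bonds in this step, atom by atom?

Start with the groups on the reactant, `COC(=O)[C@@]1(Cl)C[C@@H:9]2[C:3](=O)[O:1][C@H:5]1[CH:7]=[CH:6]2`. C3 is the carbonyl carbon of a lactone, bonded through O1 to C5. C5 stands next to the ring carbon that carries both the chlorine and the ester group, while C9, bonded to C3, stands next to a methylene. The step as drawn is `COC(=O)[C@@]1(Cl)C[C@@H:9]2[C:3](=O)[O:1][C@H:5]1[CH:7]=[CH:6]2>>O=[C:3]=[O:1].COC(=O)[C@@]1(Cl)C[CH:9]=[CH:6][CH:7]=[CH:5]1`. As drawn, from left to right, this step is a retro-Diels-Alder loss of carbon dioxide from the bicyclic adduct of a 2-pyrone and an alkene.

Take the two sides in turn. On the left is one molecule, a bicycle whose bridgeheads are C5 and C9, with C3 and O1 forming one of its bridges. On the right are two molecules. One is carbon dioxide, `O=C=O`. The other, `COC(=O)[C@]1(Cl)C=CC=CC1`, is a six-membered carbon ring with two conjugated double bonds, and the chlorine and the ester group share one of its ring carbons.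

Two bonds break, C9-C3 and C5-O1. No pair of atoms that is unbonded on the left is bonded on the right. C9-C6 rises to a double bond, and C7-C5 rises to a double bond as well. Between them, C6-C7 drops to a single bond. In carbon dioxide, O1-C3 rises to a double bond. C5 and C9 are stereocentres on the left; on the right both are ring alkene carbons, each with one hydrogen.

The class is one in which one molecule becomes two; both reaction energies are differences between the separate, relaxed molecules of the two sides, product side less reactant side; a single level serves throughout, B3LYP-D3(BJ)/def2-SVP in the gas phase, for geometries and harmonic frequencies too; 298.15 K, every species an ideal gas at 1 atm. This step's reaction energy: -6.2 kcal/mol in electronic energy, -21.5 kcal/mol in free energy; the correction is -15.3 kcal/mol. One molecule ends as two, so vibration has turned into free motion: the entropy term alone comes to -13.0 kcal/mol; beside the entropy term stands -2.3 kcal/mol of zero-point energy and thermal enthalpy. Class aside, over 8,144 computed steps in which one molecule becomes two, none larger than 24 non-hydrogen atoms, the median correction is -15.1 kcal/mol, four in five from -17.1 kcal/mol to -13.3 kcal/mol; for a step whose class is not counted, that gives: electronic reaction energy less 15.1 kcal/mol, margin 2.0 kcal/mol. The margin is too narrow for some kinds of splitting, though, which take off about 18 kcal/mol. Narrowed to this class (384 counted steps) the median correction is -15.2 kcal/mol and four in five fall between -15.6 kcal/mol and -14.8 kcal/mol; this step lies inside that range. On a further step of the class the estimate of the reaction energy in free energy is its electronic reaction energy less 15.2 kcal/mol, give or take 0.4 kcal/mol, that range's farthest reach from its median; the two margins come from how far the corrections scatter; the error of the level itself is in neither. On this step the coarser rule gives -21.3 kcal/mol against -21.5 kcal/mol computed: 0.2 kcal/mol apart, inside the coarser rule's margin of 2.0 kcal/mol. The class's rule yields -6.2 kcal/mol less 15.2 kcal/mol, that is -21.4 kcal/mol, and leaves 0.1 kcal/mol to the computed -21.5 kcal/mol: inside the class's margin of 0.4 kcal/mol; the nearer estimate is the class's.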